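`[CH2:9]=[N+:1]=[N-:3].COB(OC)/[CH:7]=[CH:5]/C>>COB(OC)[C@H:7]1[N:3]=[N:1][CH2:9][C@@H:5]1C`

`[CH2:9]=[N+:1]=[N-:3].C/[CH:5]=[CH:7]/C>>C[C@H:5]1[CH2:9][N:1]=[N:3][C@@H:7]1C`

As drawn, from left to right, either reaction is a 1,3-dipolar cycloaddition of a diazo compound to an alkene.

The one change between the two drawings: C7 carries a dimethoxyboryl group in the dimethoxyboryl member and a methyl group in the methyl member. Boron is attached straight to C7, and the two methoxy groups sit on the boron. C7 is itself a reacting atom, one of the two alkene carbons, and it gains a bond. Everything else is common to both members. One molecule is diazomethane, a chain of C9, N1 and N3, with a formal plus on the central N1 and a formal minus on the terminal N3. The other is a trans alkene, C5 double-bonded to C7, with a methyl group on C5. Two new bonds form: C9-C5 and N3-C7. C9-N1 drops to a single bond, and C5-C7 drops to a single bond. Nothing breaks outright. Each product is a ring of five atoms, running C5, C9, N1, N3, C7, with the two nitrogens joined by a double bond and no formal charges left. C5 and C7 are stereocentres, each bearing its group and one hydrogen as drawn.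

No lower barrier is named where the two lie within 1.0 kcal/mol; both members' barriers are counted from the separated molecules; the numbers compared are barriers at B3LYP-D3(BJ)/def2-SVP in the gas phase; no structure is optimised anew for the other kind of energy: geometries and harmonic frequencies are those of B3LYP-D3(BJ)/def2-SVP; a free energy here means 298.15 K and an ideal gas at 1 atm for every molecule; two freely moving molecules have become one body at the saddle point, which trades translation and rotation for vibration, and the free energy counts this trade where the electronic energy does not. In electronic energy the calculation gives 9.1 kcal/mol for the dimethoxyboryl member and 15.4 kcal/mol for the methyl member; the dimethoxyboryl member's is the lower by 6.3 kcal/mol. In free energy the barrier is 23.1 kcal/mol for the dimethoxyboryl member and 28.2 kcal/mol for the methyl member; the dimethoxyboryl member's is the lower by 5.1 kcal/mol. The dimethoxyboryl member's barrier moves by +14.0 kcal/mol from electronic energy to free energy, the methyl member's by +12.8 kcal/mol: the gap (the methyl member's barrier less the dimethoxyboryl member's) goes from +6.3 kcal/mol to +5.1 kcal/mol and so moves by 1.2 kcal/mol. Among 124 counted pairs that 143 reactions of the class form, by size, the median move is 13.7 kcal/mol for a barrier and 0.5 kcal/mol for a gap, and eight gaps of ten move by 1.0 kcal/mol or less; among the 103 pairs with a called gap in electronic energy the order is the same in free energy for 100, the other way round for none and too close to call for 3; this pair is one of those counted. When a further pair of the class is taken up, take the gap in electronic energy as the estimate of the gap in free energy, usually to within 1.0 kcal/mol; a single barrier is another matter: its median move, 13.7 kcal/mol, is at least twice the gap's, 0.5 kcal/mol; how true the harmonic treatment is lies outside these numbers. Worked on this pair: a move of 1.2 kcal/mol, beyond the allowance of 1.0 kcal/mol; the dimethoxyboryl member has the lower barrier in electronic energy and in free energy alike: the order holds.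

How often such an estimate holds was counted on some computed cases of the class; for further cases it may hold less often.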